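Start with the frontier orbitals of the two molecules on the drawing, `C[C:5]#[N+:2][CH2-:6].C/[CH:7]=[N:9]/c1ccc(F)cc1>>C[C:5]1=[N:2][CH2:6][N:9](c2ccc(F)cc2)[C@H:7]1C`: partner A is `[CH2-:6][N+:2]#[C:5]C`, which bears N2, C5 and C6, and partner B is `C/[CH:7]=[N:9]/c1ccc(F)cc1`, which bears C7 and N9. The level is B3LYP-D3(BJ)/def2-SVP in the gas phase, the energies are given in electronic energy and a barrier is counted from the separated molecules, unless something else is named. In the calculation the filled side has the HOMO of partner A at -5.3 eV and the HOMO of partner B at -6.2 eV. The empty side has the LUMO of partner A at -0.1 eV and the LUMO of partner B at -1.1 eV. A synthetic chemist pairs the filled orbital of one molecule with the empty orbital of the other, and there are two ways to do that. The gap from the HOMO of partner A to the LUMO of partner B, 4.3 eV, is smaller than the gap from the HOMO of partner B to the LUMO of partner A, 6.1 eV.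

Now the drawing itself. As drawn, from left to right, this step is a 1,3-dipolar cycloaddition of a nitrile ylide to an imine. Partner A carries a methyl group on C5, and its other end, C6, is a methylene carbon with a formal negative charge next to the formally positive N2. Partner B has a methyl group on C7 and a fluorinated phenyl ring on N9. Two bonds have to form, C5-C7 and C6-N9. C7-N9 drops to a single bond, and C5-N2 drops from a triple to a double bond. The product is a five-membered ring. The methyl groups stay on C5 and C7.

Which partner hands charge to the other, how far along are the two new bonds at the saddle point, and what does the climb cost?

Charge comes first. Charges are IAO charges and bond orders are Wiberg bond orders in the IAO basis. Partner A has given up 0.24 e of charge at the transition state, and partner B has taken up 0.24 e of charge at the transition state.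

On to the geometry. The saddle point carries a single imaginary frequency of 279i cm-1, and the path has a single stage. The optimised structure has lengths of 2.17 Å for C5-C7 and 2.56 Å for C6-N9 at the transition state. The finished product has a C5-C7 distance of 1.52 Å at the product end of the path and a C6-N9 distance of 1.46 Å. Which new bond has come further? At the transition state, C6-N9 is less advanced than C5-C7. In bond orders, the bond order of C5-C7 at the transition state, 0.34, is larger than that of C6-N9, 0.17. Measured as progress, C5-C7 has made 35% of its change in bond order at the transition state, and C6-N9 has made 17% of its change in bond order. On average the two forming bonds stand at 26% of their change in bond order, and the saddle point is early. The bonds already in place carry C7-N9 with a bond order of 1.55 at the transition state and C6-N2 with a bond order of 1.54.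

Now the price of getting there. For this pair the calculation gives a 0.0 kcal/mol barrier in electronic energy above the separated molecules at B3LYP-D3(BJ)/def2-SVP in the gas phase. A second count starts at the complex, and there the climb comes out as a 7.6 kcal/mol barrier in electronic energy above the complex of the two partners at B3LYP-D3(BJ)/def2-SVP in the gas phase. Counted from the complex of the two partners the barrier in electronic energy at B3LYP-D3(BJ)/def2-SVP in the gas phase is 7.6 kcal/mol higher than counted from the separated molecules. Keep basis-set superposition in mind: with a double-zeta basis, partners that sit close use each other's basis functions, so the complex and the saddle point both come out a few kcal/mol too low relative to the separated molecules. Where does the step end? It closes with a reaction energy that comes to -65.3 kcal/mol in electronic energy between the separate, relaxed molecules of the two sides at B3LYP-D3(BJ)/def2-SVP in the gas phase.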